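What's drawn, to read carefully: `c1coc([C:9]2=[CH:2][CH2:7][S:3][CH:8]=[CH:6]2)c1>>c1coc(/[C:9](=[CH:6]/[CH:8]=[S:3])[CH:2]=[CH2:7])c1`. Start with what sits on the reacting atoms. The ring as drawn has six members. S3 is bonded to C7 and C8. C7 is the saturated ring carbon, a methylene carrying no substituent, and its other neighbour is C2. C8 and C6 are plain ring carbons, each with one hydrogen. The furyl group stands on C9, and C9 is bonded to C2 and C6, so the substituent sits on neither end of the bond that breaks.

The step drawn here, read from left to right, is a six-electron ring opening of a 2H-thiopyran, in which the bond from sulfur to the saturated ring carbon breaks, to an open-chain thiocarbonyl compound with a cis middle double bond.

Bond bookkeeping from the drawing: S3-C7 breaks. S3-C8 rises to a double bond. C7-C2 rises to a double bond. C9-C6 rises to a double bond. C2-C9 drops to a single bond. C6-C8 drops to a single bond.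

Now what one would guess from the structures alone. The forecaster reasoned that a carbon-sulfur double bond would be weak compared with the conjugation of the cyclic diene. It expected the opening to be uphill for that reason. It reasoned that the transition state should then lie toward the open form. The forecaster pictured the breaking bond stretching in concert with the shift of the pi system. The path should then run smoothly in one stage. The forecaster thought the furyl group on C9 should stabilise the delocalized transition state somewhat. It reasoned that polarizable sulfur should ease the scission and keep the barrier down.

Now the path, from the ring end onward. The level is B3LYP-D3(BJ)/def2-SVP in the gas phase, the energies are given in electronic energy and a barrier is counted from the minimum at the reactant end of the path, unless something else is named. Bond orders are Wiberg bond orders in the IAO basis.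

In the calculation, the bond to watch is S3-C7: at 26% of the stretch of the path in which the bonds change, the electronic energy at B3LYP-D3(BJ)/def2-SVP in the gas phase is 14.3 kcal/mol above the minimum at the reactant end of the path, with S3-C7 at 2.20 Å (bond order 0.77).

Where does the transition state lie? The transition state comes at 64% of the stretch of the path in which the bonds change. The blind forecast that the transition state would be late holds: judged by how far the bond change has come at the transition state, 73% (under 40% early, over 60% late), the transition state is late; the per cent of the stretch says where it lies on the way, which is another measure.

How high is that saddle point? The calculation gives a barrier that comes to 29.5 kcal/mol in electronic energy above the minimum at the reactant end of the path at ωB97M-V/def2-TZVP//B3LYP-D3(BJ)/def2-SVP in the gas phase. Beside it stands a barrier that comes to 20.9 kcal/mol in electronic energy above the minimum at the reactant end of the path at B3LYP-D3(BJ)/def2-SVP in the gas phase. The blind forecast of 31.0 kcal/mol for the barrier in electronic energy above the minimum at the reactant end of the path at B3LYP-D3(BJ)/def2-SVP in the gas phase turned out 10.1 kcal/mol too high.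

The blind forecast that the path would run in one stage holds: along the path the bonds change in one stage.

Once more S3-C7, over the top of the climb: at 97% of the stretch of the path in which the bonds change, the electronic energy at B3LYP-D3(BJ)/def2-SVP in the gas phase is 19.7 kcal/mol above the minimum at the reactant end of the path, with S3-C7 at 2.89 Å (bond order 0.12). The step as a whole comes to a reaction energy of 18.4 kcal/mol in electronic energy between the minima at the two ends of the path at B3LYP-D3(BJ)/def2-SVP in the gas phase.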